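Two groups sit on the ring of the reactant `Cc1nnn(C2CCCC2)n1`, and each stands on a reacting atom: a methyl group on the one ring carbon and a cyclopentyl group on one of the ring nitrogens. With its labels, the step reads `C[c:4]1[n:2][n:1][n:8](C2CCCC2)[n:5]1>>C[C:4]#[N+:5][N-:8]C1CCCC1.[N:2]#[N:1]`. The step drawn here, read from left to right, is a loss of dinitrogen from a 2,5-disubstituted tetrazole to a nitrile imine.

The labelled ring runs C4, N2, N1, N8, N5 and back to C4: five atoms, one carbon and four nitrogens. C4 carries the methyl group and has N2 and N5 as its ring neighbours. N8 carries the cyclopentyl group and has N1 and N5 as its ring neighbours. N5 stands between the two substituted atoms and bears no group of its own. N1 and N2 are bonded to each other and bear no group either.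

Two bonds of the ring break in this step: C4-N2 and N8-N1. These two bonds flank the pair N1 and N2, and that pair leaves the ring as one unit, the molecule `[N:2]#[N:1]`, in which N1-N2 is drawn as a triple bond. Neither substituent has a bond among those that change, and no bond forms between atoms that were unconnected in the reactant. The other product, `C[C:4]#[N+:5][N-:8]C1CCCC1`, is an open chain with no ring left at the reacting atoms. In it, C4-N5 is drawn as a triple bond, the methyl group stays on C4, N5 bears a formal positive charge, and N8 bears a formal negative charge and the cyclopentyl group.

Electronic energies in the gas phase, barriers from the minimum at the reactant end of the path; both levels on geometries from B3LYP-D3(BJ)/def2-SVP. Between M06-2X/def2-TZVP and ωB97M-V/def2-TZVP this step's barrier moves by +0.8 kcal/mol: from 50.6 kcal/mol to 51.4 kcal/mol. The class's own record, 40 steps computed alike: a median move of +1.3 kcal/mol, eight of ten from +0.4 kcal/mol to +1.5 kcal/mol: this step lies inside that span. For a next step of this class computed alike: add the class's median to the barrier at M06-2X/def2-TZVP and allow for 0.9 kcal/mol: so near the sum came to the barrier at ωB97M-V/def2-TZVP in eight of ten or more of these steps. For this step the sum is 51.9 kcal/mol and the barrier at ωB97M-V/def2-TZVP 51.4 kcal/mol: 0.5 kcal/mol apart, within the allowance.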